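`COc1cccc([C:4]2=[C:7](C)[CH2:3][S:1](=O)(=O)[CH2:9]2)c1`

Two bonds have to break here, C3-S1 and C9-S1, and both end on the same sulfur. C3-C7 rises to a double bond, C4-C9 rises to a double bond, and C7-C4 drops to a single bond. Reading the reactant `COc1cccc([C:4]2=[C:7](C)[CH2:3][S:1](=O)(=O)[CH2:9]2)c1`: the drawn ring has five atoms, S1, C3, C7, C4 and C9, in that order around it. S1 carries two oxygens, C7 carries a methyl group, and C4 carries the phenyl ring with its methoxy group. Once S1 has left with both oxygens, it is free sulfur dioxide, `O=S=O`. The four carbons C3, C7, C4 and C9 remain as an open chain, the diene `[CH2:3]=[C:7](C)[C:4](=[CH2:9])c1cccc(OC)c1`, with C3 and C9 as its methylene ends and the methyl and phenyl groups still on their carbons.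

As drawn, from left to right, this step is a cheletropic loss of sulfur dioxide from a 3-sulfolene to a diene.

The saddle point and the minima on both sides were optimised at B3LYP-D3(BJ)/def2-SVP in the gas phase. Every other level in these notes is a single point on those geometries. What is open: how high is the barrier of this step, how far does that number differ from one level to the next, and what does each level make of the reaction energy? For these notes, energies are given in electronic energy at B3LYP-D3(BJ)/def2-SVP in the gas phase, unless something else is named, and a barrier is counted from the reactant at its lowest located minimum.

Shifts come before barriers, taking one basis set after another and then the other functional. Going from B3LYP-D3(BJ)/def2-SVP to B3LYP-D3(BJ)/6-31G(d)//B3LYP-D3(BJ)/def2-SVP, in electronic energy in the gas phase, raises the barrier, counted from the reactant at its lowest located minimum, by 3.8 kcal/mol. On to the next basis set: going from B3LYP-D3(BJ)/def2-SVP to B3LYP-D3(BJ)/def2-TZVP//B3LYP-D3(BJ)/def2-SVP, in electronic energy in the gas phase, raises the barrier, counted from the reactant at its lowest located minimum, by 6.8 kcal/mol. Then functional and basis set both change: going from B3LYP-D3(BJ)/def2-SVP to ωB97X-D/6-311+G(d,p)//B3LYP-D3(BJ)/def2-SVP, in electronic energy in the gas phase, raises the barrier, counted from the reactant at its lowest located minimum, by 10.4 kcal/mol.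

Now the barriers themselves, in the same order of levels. For the step itself, the calculation gives a 19.7 kcal/mol barrier in electronic energy above the reactant at its lowest located minimum at B3LYP-D3(BJ)/def2-SVP in the gas phase. Next in line comes a 23.5 kcal/mol barrier in electronic energy above the reactant at its lowest located minimum at B3LYP-D3(BJ)/6-31G(d)//B3LYP-D3(BJ)/def2-SVP in the gas phase. The third level in my list assigns the saddle point a 26.5 kcal/mol barrier in electronic energy above the reactant at its lowest located minimum at B3LYP-D3(BJ)/def2-TZVP//B3LYP-D3(BJ)/def2-SVP in the gas phase. The fourth leaves the step with a 30.1 kcal/mol barrier in electronic energy above the reactant at its lowest located minimum at ωB97X-D/6-311+G(d,p)//B3LYP-D3(BJ)/def2-SVP in the gas phase.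

Now the reaction energies, for the reactant going to the diene and sulfur dioxide, again in the same order of levels. Level by level, the step has a reaction energy of 10.9 kcal/mol in electronic energy between the separate, relaxed molecules of the two sides at B3LYP-D3(BJ)/def2-SVP in the gas phase. The second level in the list assigns a reaction energy of 14.9 kcal/mol in electronic energy between the separate, relaxed molecules of the two sides at B3LYP-D3(BJ)/6-31G(d)//B3LYP-D3(BJ)/def2-SVP in the gas phase. Third stands a reaction energy of 16.2 kcal/mol in electronic energy between the separate, relaxed molecules of the two sides at B3LYP-D3(BJ)/def2-TZVP//B3LYP-D3(BJ)/def2-SVP in the gas phase. Fourth comes a reaction energy of 15.7 kcal/mol in electronic energy between the separate, relaxed molecules of the two sides at ωB97X-D/6-311+G(d,p)//B3LYP-D3(BJ)/def2-SVP in the gas phase.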